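What the forecaster could see was the drawn reaction, `CC[CH2:7][O:1][C:2](=O)[NH2:4]>>CC[CH2:7][NH2:4].O=[C:2]=[O:1]`, the list of bonds that change, and the method and medium for which an answer was wanted. What it could not see was any number from the calculation: no energy, no distance, no bond order. The reactant `CC[CH2:7][O:1][C:2]([NH2:4])=O` carries a propyl chain whose methylene carbon C7 is bonded to O1, and O1 is bonded to C2, which also holds a carbonyl oxygen and the amino nitrogen N4. On the product side stand `CC[CH2:7][NH2:4]` and `O=[C:2]=[O:1]`. Between the two pictures C7-N4 forms, C7-O1 breaks and C2-N4 breaks. The reacting atoms O1, C2, N4 and C7 make up a ring of four atoms at the transition state.

From the structures alone the forecaster reasoned that a saturated primary carbon shifting between two ends of a four-membered ring should be geometrically and electronically costly. It reasoned, mistakenly, that C7 would have to hold O1 and N4 at opposite sites of a five-coordinate arrangement; the ring in fact keeps them at adjacent sites, on the same side of C7. In the forecaster's view the nitrogen would be a poor nucleophile, and the oxygen was thought to be a poor leaving group without assistance. The forecaster argued that the stabilisation from the emerging carbon dioxide unit would arrive only as C2-N4 lengthened. On the ethyl substituent, the forecaster expected only marginal help for the migrating carbon. A very high barrier was therefore expected. The forecaster assumed that the two sides would differ little in energy, and it reasoned that a symmetric four-centre arrangement should then give a central transition state. Both partial bonds to C7 were expected to be strongly stretched, and the forecaster thought that the forming bond to nitrogen would be slightly the longer because nitrogen is the larger atom.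

The geometry comes before the energies. The calculation places C7-O1 measuring 1.45 Å in the reactant as the data set optimised it and C2-N4 measuring 1.38 Å. The saddle point shows 2.23 Å for C7-N4 and 2.22 Å for C7-O1 and 1.49 Å for C2-N4 at the transition state. On the product side the calculation gives C7-N4 measuring 1.47 Å in the products as the data set optimised them together.

For the electronic description a convention is needed: bond orders are Wiberg bond orders in the IAO basis and charges are IAO charges, at B3LYP-D3(BJ)/def2-SVP on the data set's geometries. On this footing the calculation gives a C7-N4 bond order of 0.36 at the transition state and a C7-O1 bond order of 0.33. For the two bonds within the departing unit it gives a C2-N4 bond order of 0.88 and an O1-C2 bond order of 1.34. On how far each bond to C7 has come: C7-N4 has made 34% of its change in bond order, and C7-O1 has made 64% of its change in bond order. For the remaining bond, C2-N4 has made 25% of its change in bond order. As an overall figure, on average the three forming and breaking bonds stand at 41% of their change in bond order. The charge on the oxygen is given as -0.37 e on O1 in the reactant as the data set optimised it and -0.54 e on O1 at the transition state.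

The question of height needs its own convention: barriers are counted from the reactant as the data set optimised it; unless something else is named they are given in electronic energy, in the gas phase, at B97-D3/def2-mSVP. The energies at B97-D3/def2-mSVP are those of the data set of Grambow, Pattanaik and Green; the set checked that the motion of the imaginary mode fits the bonds that change and reports no path followed down from the saddle point; bond orders, charges and any energy named at B3LYP-D3(BJ)/def2-SVP are ours, on the data set's geometries. The calculation gives a barrier of 64.3 kcal/mol in electronic energy at B97-D3/def2-mSVP in the gas phase (above the reactant as the data set optimised it). Between the two sides it gives a reaction energy of -4.7 kcal/mol in electronic energy at B97-D3/def2-mSVP in the gas phase (between the two sides as the data set optimised them). Compared with the forecaster's guess of little difference in energy, the calculation at this level makes the reaction more downhill. For the back reaction it gives a reverse barrier of 69.0 kcal/mol in electronic energy at B97-D3/def2-mSVP in the gas phase (above the products as the data set optimised them together, as one complex).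

The verdicts can now be taken item by item. On the height: the blind forecast of 70.0 kcal/mol for the barrier in electronic energy at B97-D3/def2-mSVP in the gas phase (above the reactant as the data set optimised it) came out 5.7 kcal/mol too high. On the look of the saddle point: the blind forecast that the transition state would be central holds: the transition state is central. On the forming bond: the blind forecast of 2.10 Å for C7-N4 at the transition state came out 0.13 Å too short, which counts as a hit. On the breaking bond: the forecast of 2.00 Å for C7-O1 came out 0.22 Å too short.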